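`CC[c:7]1o[cH:9][cH:5][cH:4]1.CC/[CH:2]=[N:8]/C`

How many numbers can stand as the barrier of this one saddle point, and what does each of them count?

The ring of atoms in which the bonds change has six members, C7, C4, C5, C9, C2 and N8, in the step `CC[c:7]1o[cH:9][cH:5][cH:4]1.CC/[CH:2]=[N:8]/C>>CC[C@:7]12O[C@H:9]([CH:5]=[CH:4]1)[C@@H:2](CC)[N:8]2C`. The step drawn here, read from left to right, is a hetero-Diels-Alder reaction of a diene with a heterodienophile. In `CC[c:7]1[cH:4][cH:5][cH:9]o1` the ring oxygen links C7, which bears an ethyl group, to C9; in `CC/[CH:2]=[N:8]/C` C2 bears an ethyl group and is double-bonded to N8, which bears a methyl group. Two bonds form, C9-C2 and C7-N8. C2-N8 drops to a single bond, C5-C4 rises to a double bond, and C9-C5 and C4-C7 each drop to a single bond. The transition state has the exo shape. How high does that saddle point stand above the separated molecules, and how far does the figure move with the kind of energy and with the level of theory?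

Unless the sentence names something else, read every energy as electronic energy at ωB97M-V/def2-TZVP on geometries from B3LYP-D3(BJ)/def2-SVP in the gas phase and every barrier as measured from the separated molecules. On that footing the calculation finds a 26.0 kcal/mol barrier in electronic energy above the separated molecules at ωB97M-V/def2-TZVP//B3LYP-D3(BJ)/def2-SVP in the gas phase. Zero-point energy turns this into a 27.6 kcal/mol barrier in electronic energy with zero-point energy above the separated molecules at ωB97M-V/def2-TZVP//B3LYP-D3(BJ)/def2-SVP in the gas phase. Enthalpy comes to a 26.7 kcal/mol barrier in enthalpy above the separated molecules at ωB97M-V/def2-TZVP//B3LYP-D3(BJ)/def2-SVP in the gas phase. Free energy brings a 41.6 kcal/mol barrier in free energy (harmonic, 1 atm) above the separated molecules at ωB97M-V/def2-TZVP//B3LYP-D3(BJ)/def2-SVP in the gas phase. A separate treatment of the low modes yields a 41.8 kcal/mol barrier in free energy (low modes after Grimme, 1 atm) above the separated molecules at ωB97M-V/def2-TZVP//B3LYP-D3(BJ)/def2-SVP in the gas phase.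

The standard state names the concentration or pressure at which each molecule is taken to stand when its free energy is counted, a fixed molar concentration for a dissolved species and a fixed pressure for a gas. The change of standard state gives a 39.7 kcal/mol barrier in free energy (harmonic, 1 M) above the separated molecules at ωB97M-V/def2-TZVP//B3LYP-D3(BJ)/def2-SVP in the gas phase. With the low modes treated separately as well, the value is a 39.9 kcal/mol barrier in free energy (low modes after Grimme, 1 M) above the separated molecules at ωB97M-V/def2-TZVP//B3LYP-D3(BJ)/def2-SVP in the gas phase.

The structures now stay as they are. What do other levels of theory give on these geometries? Level after level on the same structures (the saddle point and the minima on both sides, from B3LYP-D3(BJ)/def2-SVP), the barrier in electronic energy above the separated molecules in the gas phase reads 23.3 kcal/mol at B3LYP-D3(BJ)/def2-SVP, 24.7 kcal/mol at M06-2X/6-311+G(d,p), 19.6 kcal/mol at PBE0-D3(BJ)/def2-SVP, 24.4 kcal/mol at ωB97X-D/def2-SVP and 26.0 kcal/mol at ωB97M-V/def2-TZVP. Taking the levels one at a time, set against B3LYP-D3(BJ)/def2-SVP, M06-2X/6-311+G(d,p)//B3LYP-D3(BJ)/def2-SVP raises the barrier, counted from the separated molecules, by 1.4 kcal/mol; both barriers are in electronic energy in the gas phase. Next, set against B3LYP-D3(BJ)/def2-SVP, PBE0-D3(BJ)/def2-SVP//B3LYP-D3(BJ)/def2-SVP lowers the barrier, counted from the separated molecules, by 3.7 kcal/mol; both barriers are in electronic energy in the gas phase. Then, set against B3LYP-D3(BJ)/def2-SVP, ωB97X-D/def2-SVP//B3LYP-D3(BJ)/def2-SVP raises the barrier, counted from the separated molecules, by 1.1 kcal/mol; both barriers are in electronic energy in the gas phase.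

Where does the step lead? The step has a reaction energy of 5.7 kcal/mol in electronic energy between the minima at the two ends of the path at B3LYP-D3(BJ)/def2-SVP in the gas phase. The same path has a reaction energy of 0.3 kcal/mol in electronic energy between the minima at the two ends of the path at ωB97M-V/def2-TZVP//B3LYP-D3(BJ)/def2-SVP in the gas phase.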